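`Br[c:1]1o[cH:7][cH:3][cH:6]1.CC(=O)/[CH:8]=[CH:2]/Cl`

Student: When someone quotes the barrier of this cycloaddition, which number do they mean?

Tutor: Look at the ring of atoms in which the bonds change. Six atoms take part: C1, C6, C3 and C7 of the furan `Br[c:1]1[cH:6][cH:3][cH:7]o1`, and C8 and C2 of the enone `CC(=O)/[CH:8]=[CH:2]/Cl`. C1 carries the bromine, C8 carries the acetyl group, C2 carries the chlorine. C1-C8 forms and C7-C2 forms. C1-C6 drops to a single bond, C3-C7 drops to a single bond, and C8-C2 drops to a single bond. C6-C3 rises to a double bond. The outcome is the bicycle `CC(=O)[C@@H:8]1[C@@H:2](Cl)[C@@H:7]2[CH:3]=[CH:6][C@@:1]1(Br)O2`, with the ring oxygen as a bridge between C1 and C7, and the saddle point located for it is the endo one.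

That is one saddle point. How high does it lie, and above what? An energy needs a convention, and here it is: what follows is electronic energy at ωB97M-V/def2-TZVP on geometries from B3LYP-D3(BJ)/def2-SVP in the gas phase wherever nothing else is named, with each barrier counted from the separated molecules. Under that convention the calculation finds a barrier in electronic energy above the separated molecules at ωB97M-V/def2-TZVP//B3LYP-D3(BJ)/def2-SVP in the gas phase that comes to 18.1 kcal/mol.

Now the starting point of the count. From where else can the climb to this saddle point be counted? The same saddle point also shows a barrier in electronic energy above the complex of the two partners at ωB97M-V/def2-TZVP//B3LYP-D3(BJ)/def2-SVP in the gas phase that comes to 24.5 kcal/mol. At the level of the geometries themselves, counted from the complex of the two partners the barrier in electronic energy at B3LYP-D3(BJ)/def2-SVP in the gas phase is 8.4 kcal/mol higher than counted from the separated molecules. Keep basis-set superposition in mind: with a double-zeta basis, partners that sit close use each other's basis functions, so the complex and the saddle point both come out a few kcal/mol too low relative to the separated molecules.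

Next, what does the choice of level do when the geometries stay fixed? Side by side: keeping the structures of the saddle point and of the minima on both sides as B3LYP-D3(BJ)/def2-SVP gave them, the barrier in electronic energy above the separated molecules in the gas phase is 13.8 kcal/mol at B3LYP-D3(BJ)/def2-SVP, 12.9 kcal/mol at B3LYP-D3(BJ)/6-31G(d), 17.5 kcal/mol at B3LYP-D3(BJ)/def2-TZVP, 17.3 kcal/mol at ωB97X-D/def2-SVP and 18.1 kcal/mol at ωB97M-V/def2-TZVP. Set against the geometry's own level, going from B3LYP-D3(BJ)/def2-SVP to B3LYP-D3(BJ)/def2-TZVP//B3LYP-D3(BJ)/def2-SVP, in electronic energy in the gas phase, raises the barrier, counted from the separated molecules, by 3.7 kcal/mol. With the other functional in the same basis, going from B3LYP-D3(BJ)/def2-SVP to ωB97X-D/def2-SVP//B3LYP-D3(BJ)/def2-SVP, in electronic energy in the gas phase, raises the barrier, counted from the separated molecules, by 3.6 kcal/mol. For the remaining basis, going from B3LYP-D3(BJ)/def2-SVP to B3LYP-D3(BJ)/6-31G(d)//B3LYP-D3(BJ)/def2-SVP, in electronic energy in the gas phase, moves the barrier, counted from the separated molecules, by 0.8 kcal/mol, which counts as about the same.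

Finally, what does a surrounding medium do to the number? For toluene, going from the gas phase to the SMD (solvation model based on density) continuum model of toluene at B3LYP-D3(BJ)/def2-SVP, in electronic energy, moves the barrier, counted from the separated molecules, by 0.4 kcal/mol, which counts as about the same. For acetonitrile, going from the gas phase to the SMD (solvation model based on density) continuum model of acetonitrile at B3LYP-D3(BJ)/def2-SVP, in electronic energy, moves the barrier, counted from the separated molecules, by 0.0 kcal/mol, which counts as about the same.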